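How does the ether `C=CCOC(=C)C(OC)OC` become the ketone `C=CCCC(=O)C(OC)OC`, and how high is the barrier on the way?

Start with the labelled reaction, `COC(OC)[C:6]([O:5][CH2:3][CH:9]=[CH2:4])=[CH2:7]>>COC(OC)[C:6](=[O:5])[CH2:7][CH2:4][CH:9]=[CH2:3]`, and look at what sits on the reacting atoms. O5 is the ether oxygen, and it has two different carbon neighbours. On one side stands C6, which has a double bond to the methylene end C7. C6 also carries the acetal carbon, the one with a hydrogen and two methoxy groups; its bonds stay as drawn on both sides of the reaction. On the other side of O5 stands the methylene C3, joined to C9, and C9 has a double bond to the terminal methylene C4. So the chain reads C7, C6, O5, C3, C9, C4, with a double bond at each end and O5 between them.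

Now read the product. O5 is bound to C6 alone, by a double bond, and C3 is no longer attached to it. C7 is a methylene group bonded to C6 on one side and to C4 on the other. C4 in turn is bonded to C9, and C9 has a double bond to C3. Notice how the ends swap roles: C3 starts as a saturated carbon on oxygen and ends as a terminal alkene carbon, while C7 starts as a terminal alkene carbon and ends as a saturated carbon between C6 and C4. C9 has a double bond in both structures, to C4 in the reactant and to C3 in the product.

So one bond must form and one must break: C7-C4 forms and O5-C3 breaks. Four further bonds change order in the same step: C6-O5 rises to a double bond, C3-C9 rises to a double bond, C7-C6 drops to a single bond and C9-C4 drops to a single bond. At the saddle point of this step the reacting atoms form a ring of six atoms, in the shape of a boat. The acetal carbon stands outside that ring, attached to C6.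

No structure was relaxed in a solvent: each number there rests on single points at the gas-phase geometries and is set against the gas phase; energies are electronic, at B3LYP-D3(BJ)/def2-SVP, the barrier counted from the minimum at the reactant end of the path; 0.5 kcal/mol or less counts as about the same. This step has a barrier of 28.8 kcal/mol in the gas phase in the calculation. In acetonitrile the conductor-like model lowers the barrier by 1.2 kcal/mol and SMD lowers it by 1.1 kcal/mol. In toluene the conductor-like model lowers the barrier by 0.6 kcal/mol and SMD lowers it by 0.7 kcal/mol. Of the two solvents in the conductor-like model, acetonitrile gives the lower barrier, by 0.6 kcal/mol. By charge is meant the IAO charge. The labelled atoms are O5 and the carbons C3, C4, C6, C7 and C9 as drawn, and at them C7-C4 forms, O5-C3 breaks, C6-O5 rises to a double bond, C3-C9 rises to a double bond, C7-C6 drops to a single bond and C9-C4 drops to a single bond. The labelled atoms bear 0.16 e more charge, whatever its sign, at the transition state than at the reactant end of the path. Take 100 steps computed alike whose labelled atoms bear over 0.10 e more charge, signs aside, at the transition state: acetonitrile in the conductor-like model lowers the barrier in 64 of them, leaves it about the same in 20 and raises it in 16; this step is among the 64 with the lower barrier; in SMD acetonitrile lowers this step's barrier.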